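The bonds to make and break are read off the drawn reaction, `C1CC1[N+:1](=[CH2:3])[O-:4].COC[C:6]#[CH:7]>>COC[C:6]1=[CH:7][O:4][N:1](C2CC2)[CH2:3]1`

As drawn, from left to right, this step is a 1,3-dipolar cycloaddition of a nitrone to an alkyne.

Which bonds are new on the product side? C3-C6 forms, and O4-C7 forms. Each joins an atom of one molecule to an atom of the other.

Which bonds are gone? No pair of atoms bonded on the reactant side is parted. What is lost is one bond from each of two multiple bonds. C3-N1 drops to a single bond. C6-C7, drawn as a triple bond in the reactant, is drawn as a double bond in the product.

What sits at the reacting atoms? In the nitrone `[CH2:3]=[N+:1]([O-:4])C1CC1`, C3 is a methylene end, N1 bears the cyclopropyl group and a formal positive charge, and O4 bears a formal negative charge. The alkyne `[CH:7]#[C:6]COC` is a terminal one: C7 bears a hydrogen, and C6 bears the methoxymethyl group.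

What does the product look like? The two molecules have become one, `COC[C:6]1=[CH:7][O:4][N:1](C2CC2)[CH2:3]1`, with a ring of five atoms. The formal charges on N1 and O4 are gone. In this ring the methoxymethyl group stands on the carbon bonded to C3, and the carbon bonded to O4 bears the hydrogen.

In this class two molecules become one; everything here is at B3LYP-D3(BJ)/def2-SVP in the gas phase, the geometries and harmonic frequencies too; for both reaction energies the reactant side's energy is taken off the product side's: a difference between the separate, relaxed molecules of the two sides; free energies are for ideal gases at 298.15 K, each species at 1 atm. In electronic energy the reaction energy is -51.5 kcal/mol, in free energy -34.9 kcal/mol: this step's correction comes to +16.6 kcal/mol. +13.5 kcal/mol is the entropy term by itself: two freely moving molecules have become one, which trades translation and rotation for vibration; the remaining +3.1 kcal/mol of the correction comes from zero-point energy and thermal enthalpy. Class aside, over 22,021 computed steps in which two molecules become one, none larger than 28 non-hydrogen atoms, the middle one of the corrections is +18.1 kcal/mol; four in five stay between +16.1 kcal/mol and +19.7 kcal/mol; for a similar step of a class not counted here: add 18.1 kcal/mol to its electronic reaction energy; margin 2.0 kcal/mol. The margin is too narrow for some kinds of joining, though, whose correction is only about 15 kcal/mol. Among 422 counted steps of this class the median correction is +16.9 kcal/mol; +15.4 kcal/mol to +18.3 kcal/mol holds four in five; the step told here stands inside that range. The finer rule puts the reaction energy in free energy of a further step of the class at its electronic reaction energy plus 16.9 kcal/mol, margin 1.5 kcal/mol (how far that range reaches from its median); the two margins come from how far the corrections scatter; the error of the level itself is in neither. On this step the coarser rule gives -33.4 kcal/mol against -34.9 kcal/mol computed: 1.5 kcal/mol apart, inside the coarser rule's margin of 2.0 kcal/mol. With the class known, -51.5 kcal/mol plus 16.9 kcal/mol comes to -34.6 kcal/mol, which leaves 0.3 kcal/mol to the computed -34.9 kcal/mol, inside the class's margin of 1.5 kcal/mol; here the class's rule comes nearer.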